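The case under discussion starts at the reactant end of the path, from a bicyclic skeleton with all of its drawn bonds intact, and it is drawn as `O=[N+]([O-])c1cccc([C:5]2=[CH:8][C@H:3]3O[C@@H:2]2[CH:9]=[CH:6]3)c1>>O=[N+]([O-])c1cccc(-[c:5]2[cH:8][cH:3]o[cH:2]2)c1.[CH:6]#[CH:9]`.

As drawn, from left to right, this step is a retro-Diels-Alder loss of an alkyne from a 7-oxanorbornadiene to a furan.

The labels give the connectivity. C2 and C3 are the bridgeheads, and they are linked to each other in three ways: through the oxygen atom, through C5 and C8, which share a double bond, and through C9 and C6, which share another. C5 carries the benzene ring with its nitro group. The atoms C2, C5, C8, C3, C6 and C9 form a six-membered carbon ring, and this is the ring that opens: C3-C6 breaks and C2-C9 breaks, and the pair C6 and C9 leaves as the alkyne. The oxygen atom with C2, C5, C8 and C3 makes up a five-membered ring, and that ring becomes the furan. Its bonds are redrawn as well: C8-C5 drops to a single bond, while C3-C8 and C5-C2 rise to double bonds. C9-C6, drawn as a double bond on the left, is drawn as a triple bond on the right. The drawing fixes which bonds are concerned and leaves open what the passage costs.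

Throughout, the level is B3LYP-D3(BJ)/def2-SVP in the gas phase and the energies are given in electronic energy, unless something else is named; a barrier is counted from the minimum at the reactant end of the path. For the bonds, by bond order is meant the Wiberg bond order in the IAO basis, by charge the IAO charge.

The two bonds to look at are C3-C6 and C2-C9, each joining a bridgehead to the departing pair of carbons. What lengths and bond orders do they have at the opening of the stretch in which they change? In the calculation, 3% into the stretch of the path in which the bonds change, the electronic energy at B3LYP-D3(BJ)/def2-SVP in the gas phase stands at 5.9 kcal/mol above the minimum at the reactant end of the path; C3-C6 is 1.71 Å long (bond order 0.89), C2-C9 is 1.62 Å long (0.92).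

Where does the transition state lie? The transition state lies at 53% of the stretch of the path in which the bonds change.

How far have the bond changes come at that point? Judged by how far the bond changes have come, the transition state is central.

How high is the barrier? The calculation finds a barrier of 36.8 kcal/mol in electronic energy above the minimum at the reactant end of the path at B3LYP-D3(BJ)/def2-SVP in the gas phase. Beside it stands a barrier of 41.5 kcal/mol in electronic energy above the minimum at the reactant end of the path at ωB97M-V/def2-TZVP//B3LYP-D3(BJ)/def2-SVP in the gas phase.

The path runs in one stage.

The atoms to look at now are C6 and C9, along with the bridgeheads C3 and C2 that they are leaving. 100% into the stretch of the path in which the bonds change, the electronic energy at B3LYP-D3(BJ)/def2-SVP in the gas phase stands at 21.0 kcal/mol above the minimum at the reactant end of the path; C3-C6 is 2.67 Å long (bond order 0.05), C2-C9 is 2.59 Å long (0.05).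

The point at 100% of that stretch is not the path's end: its energy stands 11.8 kcal/mol above the minimum at the product end of the path.

The step carries a reaction energy of 9.2 kcal/mol in electronic energy between the minima at the two ends of the path at B3LYP-D3(BJ)/def2-SVP in the gas phase.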